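What barrier does each level of theory give for the step below, when every level works on the structures of a single optimisation?

The ring of reacting atoms at the saddle point of `c1ccc([N+:3](=[CH2:6])[O-:5])cc1.Br[C:1]#[CH:2]>>Br[C:1]1=[CH:2][CH2:6][N:3](c2ccccc2)[O:5]1` has five atoms: C1, C2, C6, N3 and O5.

As drawn, from left to right, this step is a 1,3-dipolar cycloaddition of a nitrone to an alkyne.

On the left, C6 is a methylene carbon joined by a double bond to N3, and N3 carries O5 and a phenyl ring, with a positive formal charge on N3 and a negative one on O5. The partner is a two-carbon chain with a triple bond: C1 bears the bromine and C2 bears the hydrogen. On the right, C6 is bonded to C2 and O5 is bonded to C1, so two bonds form, C6-C2 and O5-C1. C6-N3 drops to a single bond, and C2-C1 drops to a double bond. The bromine stays on C1 and the phenyl ring stays on N3, in a five-membered ring drawn with N3 and O5 as neighbours.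

The saddle point and the minima on both sides were optimised at B3LYP-D3(BJ)/def2-SVP, and that level is the geometry's own. Every other level in this account is a single point on those same geometries. How high is the barrier at the geometry's own level, and what reaction energy belongs to it? How far does each barrier stand from that value when the basis set is exchanged, and when functional and basis set are both exchanged?

Unless something else is named, barriers are counted from the separated molecules and given in electronic energy, in the gas phase, at B3LYP-D3(BJ)/def2-SVP.

For the climb to the saddle point the calculation gives a 4.7 kcal/mol barrier at B3LYP-D3(BJ)/def2-SVP in the gas phase, in electronic energy, above the separated molecules. Between the two ends of the step stands a -57.7 kcal/mol reaction energy at B3LYP-D3(BJ)/def2-SVP in the gas phase, in electronic energy, between the separate, relaxed molecules of the two sides.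

The next level keeps the functional of the geometry's own level and exchanges only its basis set. The saddle point then carries a 3.8 kcal/mol barrier at B3LYP-D3(BJ)/6-31G(d)//B3LYP-D3(BJ)/def2-SVP in the gas phase, in electronic energy, above the separated molecules. The two ends of the step are then separated by a -60.0 kcal/mol reaction energy at B3LYP-D3(BJ)/6-31G(d)//B3LYP-D3(BJ)/def2-SVP in the gas phase, in electronic energy, between the separate, relaxed molecules of the two sides. From B3LYP-D3(BJ)/def2-SVP to B3LYP-D3(BJ)/6-31G(d)//B3LYP-D3(BJ)/def2-SVP the barrier, counted from the separated molecules, moves by 0.9 kcal/mol: the two values count as about the same; both barriers are in electronic energy in the gas phase.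

Two levels remain. Both use a further basis set, the same for the two of them, and each brings a functional of its own.

The first of this pair assigns the saddle point a 10.3 kcal/mol barrier at M06-2X/def2-TZVP//B3LYP-D3(BJ)/def2-SVP in the gas phase, in electronic energy, above the separated molecules. The whole step comes out with a -55.4 kcal/mol reaction energy at M06-2X/def2-TZVP//B3LYP-D3(BJ)/def2-SVP in the gas phase, in electronic energy, between the separate, relaxed molecules of the two sides. From B3LYP-D3(BJ)/def2-SVP to M06-2X/def2-TZVP//B3LYP-D3(BJ)/def2-SVP the barrier, counted from the separated molecules, rises by 5.6 kcal/mol; both barriers are in electronic energy in the gas phase.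

The second of the pair assigns the saddle point an 11.1 kcal/mol barrier at ωB97X-D/def2-TZVP//B3LYP-D3(BJ)/def2-SVP in the gas phase, in electronic energy, above the separated molecules. The whole step now comes out with a -56.0 kcal/mol reaction energy at ωB97X-D/def2-TZVP//B3LYP-D3(BJ)/def2-SVP in the gas phase, in electronic energy, between the separate, relaxed molecules of the two sides. From B3LYP-D3(BJ)/def2-SVP to ωB97X-D/def2-TZVP//B3LYP-D3(BJ)/def2-SVP the barrier, counted from the separated molecules, rises by 6.4 kcal/mol; both barriers are in electronic energy in the gas phase.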